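Notes on this one, for later. Start at the reactant end of the path, with the two molecules as drawn on the left of the arrow, an alcohol and a ketone: `FC(F)[CH2:1][OH:9].FC(F)[C:6](c1ccccc1Cl)=[O:5]>>FC(F)[CH:1]=[O:9].FC(F)[C@@H:6](c1ccccc1Cl)[OH:5]`. The step drawn here, read from left to right, is an uncatalysed transfer of two hydrogens from an alcohol to a carbonyl group.

Read the left side atom by atom. C1 carries a difluoromethyl group, O9, H1 and one other hydrogen that takes no part; O9 carries H9. C6 carries a second difluoromethyl group and a chlorophenyl ring, with the chlorine on the ring carbon next to the one bound to C6, and C6 is double-bonded to O5. Now the right side. C1 and O9 make up the carbonyl group of `[O:9]=[CH:1]C(F)F`, while C6 holds the former H1 and O5 holds the former H9 in `[OH:5][C@H:6](c1ccccc1Cl)C(F)F`. C6 there has four different substituents.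

Two bonds form, H1-C6 and H9-O5, and two break, H1-C1 and O9-H9. C1-O9 rises to a double bond, and C6-O5 drops to a single bond. So H1 travels from carbon to carbon, and H9 from oxygen to oxygen.

Two conventions for everything below. Bond orders are Wiberg bond orders in the IAO basis and charges are IAO charges. The setting, unless another is named: electronic energy, B3LYP-D3(BJ)/def2-SVP, the gas phase, with a barrier measured from the complex of the two partners.

The atoms to watch on the climb are H1 and H9, each with its old and its new partner. Once 24% of the stretch of the path in which the bonds change lies behind, the electronic energy at B3LYP-D3(BJ)/def2-SVP in the gas phase has come to 17.3 kcal/mol above the complex of the two partners; H1-C6 measures 1.71 Å (bond order 0.11), H9-O5 measures 1.47 Å (0.17), H1-C1 measures 1.12 Å (0.81), O9-H9 measures 0.99 Å (0.70).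

Where does the transition state lie? The transition state comes at 43% of the stretch of the path in which the bonds change. How high does it stand? The calculation gives a barrier of 30.5 kcal/mol in electronic energy above the complex of the two partners at B3LYP-D3(BJ)/def2-SVP in the gas phase. Beside it stands a barrier of 37.1 kcal/mol in electronic energy above the complex of the two partners at ωB97M-V/def2-TZVP//B3LYP-D3(BJ)/def2-SVP in the gas phase.

Is the transition state early, central or late? Early or late is judged here by the bond orders: on average the four forming and breaking bonds have come 52% of their way at the transition state (early under 40%, late over 60%), which makes it central; the place on the way, in per cent of the stretch, is a second measure.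

Do the two forming bonds, H9-O5 and H1-C6, change together or one after the other? Along the path H9-O5 and H1-C6 change together. And the two breaking bonds, O9-H9 and H1-C1? Along the path O9-H9 and H1-C1 change together. The path has a single stage.

On the descent the atoms to look at are C6 and O5, now holding H1 and the former H9. Once 99% of the stretch of the path in which the bonds change lies behind, the electronic energy at B3LYP-D3(BJ)/def2-SVP in the gas phase has come to 13.8 kcal/mol above the complex of the two partners; H1-C6 measures 1.11 Å (bond order 0.86), H9-O5 measures 0.98 Å (0.79), H1-C1 measures 1.92 Å (0.05), O9-H9 measures 1.76 Å (0.08). The path goes on beyond the point at 99% of that stretch: the energy there is still 11.3 kcal/mol above the minimum at the product end of the path. For the step as a whole the calculation has a 2.5 kcal/mol reaction energy in electronic energy between the minima at the two ends of the path at B3LYP-D3(BJ)/def2-SVP in the gas phase.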